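Let us begin at the reactant end, where you have two separate molecules and every bond is still as drawn. The first is `[N-:3]=[N+:1]=[O:4]`, a chain of three atoms with N1 in the middle, N3 at one end and O4 at the other. As drawn, N3 carries a formal negative charge and N1 a formal positive one. The second is `CC(=O)O[CH:8]=[C:6](C)C`, an alkene. Look at its two carbons. C8 bears the acetoxy group and one hydrogen, and C6 bears two methyl groups.

Now look at the product, `CC(=O)O[C@@H:8]1[N:3]=[N:1][O:4][C:6]1(C)C`. What has happened to the atoms? The ends of the three-atom chain are each tied to one alkene carbon. O4-C6 forms and N3-C8 forms. C6-C8 and N1-O4 each drop to a single bond. The product ring is made of C8, N3, N1, O4 and C6, so it has five members. At the saddle point these same reacting atoms form a ring of five atoms.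

That leaves you with questions that the drawings cannot answer. How high is the climb? Where on the way does the top lie? How long are the two new contacts at the top, and how much bonding do they carry there?

To talk about these things you need two conventions. For the bonding, by bond order is meant the Wiberg bond order in the IAO basis, by charge the IAO charge. For the energies, barriers are counted from the complex of the two partners; unless something else is named they are given in electronic energy, in the gas phase, at B3LYP-D3(BJ)/def2-SVP.

Now walk along the path with me. What does the calculation say on its overall shape? It says that the path runs in one stage. Stop near the start of the stretch and look at the two gaps between the chain ends and the alkene carbons: at 4% of the stretch of the path in which the bonds change the electronic energy at B3LYP-D3(BJ)/def2-SVP in the gas phase is 17.9 kcal/mol above the complex of the two partners, with O4-C6 at 2.44 Å (bond order 0.05), N3-C8 at 2.40 Å (0.07).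

What do you watch next? Keep your eye on the same two distances and on their bond orders, and ask where the energy reaches its maximum. The computed answer on the place is that the transition state lies at 42% of the stretch of the path in which the bonds change. Stand at that point and look at the five-atom ring again: at 42% of the stretch of the path in which the bonds change the electronic energy at B3LYP-D3(BJ)/def2-SVP in the gas phase is 29.8 kcal/mol above the complex of the two partners, with O4-C6 at 2.12 Å (bond order 0.30), N3-C8 at 2.02 Å (0.42). How does that place rank on the scale of bond change? Here judged by how far the bond changes have come, the transition state is early.

You may also ask at which place each new bond reaches the midpoint of its change. For the oxygen end, O4-C6 is half changed at 57% of the stretch of the path in which the bonds change. For the nitrogen end, N3-C8 is half changed at 47% of that stretch.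

Now to the height itself. From the geometry's own level you get a barrier in electronic energy above the complex of the two partners at B3LYP-D3(BJ)/def2-SVP in the gas phase that comes to 29.8 kcal/mol. Does a second treatment of the energy on the same geometries leave the number where it is? Single points there yield a barrier in electronic energy above the complex of the two partners at ωB97M-V/def2-TZVP//B3LYP-D3(BJ)/def2-SVP in the gas phase that comes to 33.5 kcal/mol.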